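How do the hydrogens get from the one-carbon alcohol onto the ketone in `[CH3:9][OH:2].COC[C:8](c1ccc(C(F)(F)F)cc1)=[O:5]>>[CH2:9]=[O:2].COC[C@@H:8](c1ccc(C(F)(F)F)cc1)[OH:5]`, which bonds have to be made and broken, and how high is the barrier?

Start with the list of changes: H9-C8 forms, H2-O5 forms, H9-C9 breaks and O2-H2 breaks. That makes two new bonds and two lost ones. Two further bonds keep their atoms and change their order: C9-O2 rises to a double bond, and C8-O5 drops to a single bond.

Now take the partners one at a time. The one-carbon alcohol is `[CH3:9][OH:2]`: C9 bears H9, two unnamed hydrogens and O2, and O2 bears H2. The ketone is `COC[C:8](c1ccc(C(F)(F)F)cc1)=[O:5]`: C8 is the carbonyl carbon and O5 is its oxygen. C8 also bears a methoxymethyl group and a benzene ring, and that ring carries a trifluoromethyl group para to C8.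

Follow each hydrogen. H9 leaves C9 and ends on C8, while H2 leaves O2 and ends on O5. The two unnamed hydrogens stay on C9.

It helps to check the bookkeeping atom by atom. C9 starts with three bonds to hydrogen and one to O2, and it ends with two bonds to hydrogen and a double bond to O2. C8 starts with a double bond to O5 and single bonds to two carbons, and it ends with a single bond to O5, a bond to H9 and the same two carbons. O2 starts with bonds to C9 and H2, and it ends doubly bonded to C9. O5 starts doubly bonded to C8, and it ends bonded to C8 and the former H2.

The one-carbon alcohol has become formaldehyde, `C=O`, and the ketone has become the alcohol `COC[C@H:8]([OH:5])c1ccc(C(F)(F)F)cc1`. In that alcohol C8 holds four different groups, and the product is drawn with one configuration there.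

Each number in a solvent rests on single points at the gas-phase geometries, in electronic energy at B3LYP-D3(BJ)/def2-SVP, and is set against the gas phase; the barrier is counted from the complex of the two partners; up to 0.5 kcal/mol counts as about the same. For this step the calculation finds a barrier of 35.1 kcal/mol in the gas phase. In the conductor-like model acetonitrile lowers the barrier by 0.6 kcal/mol and toluene lowers it by 0.3 kcal/mol: the second counts as about the same as in the gas phase. In SMD acetonitrile lowers the barrier by 1.0 kcal/mol and toluene lowers it by 0.3 kcal/mol: the second counts as about the same as in the gas phase. Which of the two continuum models is used, the conductor-like one or SMD, moves the barrier by no more than 0.5 kcal/mol for either solvent. Charges are IAO charges. The named atoms are the hydrogens H2 and H9, C9 and O2 of the one-carbon alcohol, and C8 and O5 of the ketone carbonyl; at them H9-C8 forms, H2-O5 forms, H9-C9 breaks, O2-H2 breaks, C9-O2 rises to a double bond and C8-O5 drops to a single bond. At the transition state the named atoms bear 0.32 e less charge, signs aside, than at the reactant end of the path. Take 100 steps computed alike whose named atoms bear over 0.10 e less charge, signs aside, at the transition state: acetonitrile in the conductor-like model lowers the barrier in 31 of them, leaves it about the same in 35 and raises it in 34; this step is among the 31 with the lower barrier; in SMD acetonitrile lowers this step's barrier.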